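`CC(C)C/[CH:6]=[CH:8]/[CH2:3][SiH:1](C)C>>CC(C)C[C@H:6]([CH:8]=[CH2:3])[SiH:1](C)C`

`C[SiH:1](C)[CH2:3]/[CH:8]=[CH:6]/c1ccc(F)cc1>>C[SiH:1](C)[C@@H:6](c1ccc(F)cc1)[CH:8]=[CH2:3]`

Read from left to right, both reactions drawn here are of one class: each is a 1,3-silyl shift of an allylsilane.

The isobutyl member and the 4-fluorophenyl member share their reacting core: an allyl chain of C3, C8 and C6, with a dimethylsilyl group on the methylene carbon C3. Si1 carries two methyl groups and one hydrogen, and all three stay on it throughout. The double bond of each reactant lies between C8 and C6 and is drawn trans. In both reactions the bond Si1-C6 forms and the bond Si1-C3 breaks, so silicon passes from one end of the allyl chain to the other. C3-C8 rises to a double bond, and C8-C6 drops to a single bond.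

The one group that is changed sits on C6, an atom that gains a bond. In the isobutyl member it is a branched, saturated four-carbon chain, joined to C6 through its methylene carbon. In the 4-fluorophenyl member it is a benzene ring joined directly to C6, with fluorine on the ring carbon opposite that link. Each product carries a terminal vinyl group, made up of C8 and C3, on C6. C6 also bears silicon, one hydrogen and the changed group, and it is drawn as a stereocentre of one configuration.

The numbers compared are electronic energies in the gas phase; the two barriers have the same kind of zero: the reactant at its lowest located minimum; two barriers that lie 1.0 kcal/mol or less apart count as too close to call; each structure is the one optimised at B3LYP-D3(BJ)/def2-SVP, whatever the level of its energy.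

At B3LYP/def2-SVP, the isobutyl member has a barrier of 52.9 kcal/mol and the 4-fluorophenyl member one of 51.1 kcal/mol; between the two lies a gap of 1.8 kcal/mol, the 4-fluorophenyl member being the lower.

At B3LYP-D3(BJ)/def2-SVP the barrier is 51.3 kcal/mol for the isobutyl member and 48.6 kcal/mol for the 4-fluorophenyl member; between the two lies a gap of 2.7 kcal/mol, the 4-fluorophenyl member being the lower.

From B3LYP/def2-SVP to B3LYP-D3(BJ)/def2-SVP the isobutyl member's barrier moves by -1.6 kcal/mol and the 4-fluorophenyl member's by -2.5 kcal/mol; the gap, the 4-fluorophenyl member's barrier less the isobutyl member's, goes from -1.8 kcal/mol to -2.7 kcal/mol: a move of 0.9 kcal/mol.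

For the 245 pairs counted in this class, which 186 reactions make up, a gap moves by 0.4 kcal/mol in the median where a barrier moves by 2.0 kcal/mol (sizes alone), and by 0.8 kcal/mol or less in eight pairs of ten; 158 of the pairs have a gap that is called at B3LYP/def2-SVP: at B3LYP-D3(BJ)/def2-SVP the order is kept in 145 of these, turned round in none and too close to call in 13; the count takes in this pair too.

When a further pair of the class is taken up, what the gap is at B3LYP/def2-SVP serves as the estimate at B3LYP-D3(BJ)/def2-SVP, and eight of ten stay within 0.8 kcal/mol of that; a single barrier is another matter: its median move, 2.0 kcal/mol, is at least twice the gap's, 0.4 kcal/mol; these numbers are on the change of level alone, not on how true either level is.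

The gap of this pair moves by 0.9 kcal/mol, which lies beyond the 0.8 kcal/mol that covers eight cases of ten; the 4-fluorophenyl member has the lower barrier at B3LYP/def2-SVP and at B3LYP-D3(BJ)/def2-SVP alike: the order holds.

How often such an estimate holds was counted on some computed cases of the class; for further cases it may hold less often.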